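`[BH3-:4][NH3+:6].COc1cccc([C:8](C(F)(F)F)=[O:1])c1`

What does exchanging the 3-methoxyphenyl group on C8 for a 3-fluorophenyl group do to the transfer of H4 and H6 from ammonia borane to the ketone? In `COc1cccc([C:8](C(F)(F)F)=[O:1])c1`, C8 carries O1 as a carbonyl oxygen, a trifluoromethyl group and the 3-methoxyphenyl ring, and the other member has `[O:1]=[C:8](c1cccc(F)c1)C(F)(F)F`, with a 3-fluorophenyl ring on C8. In `[BH3-:4][NH3+:6]`, H4 sits on B4 and H6 sits on N6. The full equation is `[BH3-:4][NH3+:6].COc1cccc([C:8](C(F)(F)F)=[O:1])c1>>[BH2:4][NH2:6].COc1cccc([C@@H:8](C(F)(F)F)[OH:1])c1`. H4-C8 and H6-O1 form, B4-H4 and H6-N6 break, and C8-O1 drops to a single bond. The change lies away from the reacting atoms: the methoxy group or the fluorine stands on a ring carbon meta to the one joined to C8, on no reacting atom and next to none.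

The forecaster reasoned that a meta group would act on the carbonyl through its inductive and field effect alone. It reasoned that hydride delivery to C8 would dominate the barrier. The forecaster thought that a carbonyl better able to take up the incoming charge would have the lower barrier. The forecaster judged that fluorine would pull harder than methoxy, whose lone pairs would feed some density back into the ring. The forecaster expected the 3-fluorophenyl member to have the lower barrier, by a gap that the shared trifluoromethyl group would compress.

Energies are given in electronic energy at ωB97M-V/def2-TZVP//B3LYP-D3(BJ)/def2-SVP in the gas phase, unless something else is named, and a barrier is counted from the separated molecules. On the order of the two members, the blind forecast that the 3-fluorophenyl member would have the lower barrier holds: the barrier in electronic energy above the separated molecules at ωB97M-V/def2-TZVP//B3LYP-D3(BJ)/def2-SVP in the gas phase for the 3-fluorophenyl member, 1.8 kcal/mol, is lower than that for the 3-methoxyphenyl member, 2.9 kcal/mol. The blind forecast of 0.7 kcal/mol for the gap by which the 3-fluorophenyl member would lie below the other, both barriers taken in electronic energy above the separated molecules at ωB97M-V/def2-TZVP//B3LYP-D3(BJ)/def2-SVP in the gas phase, came out 0.4 kcal/mol too small, which counts as a hit. In the calculation, the barrier in electronic energy above the separated molecules at ωB97M-V/def2-TZVP//B3LYP-D3(BJ)/def2-SVP in the gas phase of the 3-fluorophenyl member lies 1.1 kcal/mol below that of the 3-methoxyphenyl member.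

Now the transition state of each member, bond by bond. By bond order is meant the Wiberg bond order in the IAO basis, at B3LYP-D3(BJ)/def2-SVP. The ring is joined to C8, and the next bond to ask about is H4-C8. H4-C8 is further along than H6-N6 at the transition state of the 3-methoxyphenyl member, and H4-C8 is further along than H6-N6 at the transition state of the 3-fluorophenyl member. At boron, the bond to ask about is B4-H4. At the transition state of the 3-methoxyphenyl member, H6-N6 is less advanced than B4-H4, and at the transition state of the 3-fluorophenyl member, H6-N6 is less advanced than B4-H4. Turning to the oxygen end, at the transition state of the 3-methoxyphenyl member, B4-H4 is further along than H6-O1, and at the transition state of the 3-fluorophenyl member, H6-O1 is less advanced than B4-H4. The two bonds of H6 remain: at the transition state of the 3-methoxyphenyl member, H6-O1 and H6-N6 are about equally far along, and at the transition state of the 3-fluorophenyl member, H6-O1 and H6-N6 are about equally far along. Along the path, the transition state is early in both members. Bond by bond, the two members are about the same in the H6-O1 distance, the H4-C8 distance, the H6-N6 distance, the B4-H4 distance, the share of its change in bond order that H6-O1 has made, the share of its change in bond order that H4-C8 has made, the share of its change in bond order that H6-N6 has made and the share of its change in bond order that B4-H4 has made, all at the transition state.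

Where the step ends, the reaction energy in electronic energy between the separate, relaxed molecules of the two sides at ωB97M-V/def2-TZVP//B3LYP-D3(BJ)/def2-SVP in the gas phase for the 3-methoxyphenyl member, -26.6 kcal/mol, and that for the 3-fluorophenyl member, -27.6 kcal/mol, are about the same. For the level that supplied the geometries, the barrier in electronic energy above the separated molecules at B3LYP-D3(BJ)/def2-SVP in the gas phase for the 3-methoxyphenyl member, -3.0 kcal/mol, is higher than that for the 3-fluorophenyl member, -4.1 kcal/mol.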